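Student: If a paper quotes a barrier for this cycloaddition, how far does that number depend on the level named beside it?

Tutor: Let us start from the two molecules as drawn. The diene `F/[CH:4]=[CH:7]/[CH:6]=[CH2:1]` is a chain of four carbons, C1, C6, C7 and C4. C4 carries a fluorine, while C1 is an unsubstituted methylene end. The other molecule, `O=C1C=CC(=O)[CH:3]=[C:2]1F`, is a six-membered ring with two carbonyl groups and two ring double bonds. The reacting double bond is C2-C3. C2 bears a fluorine, C3 bears a hydrogen, and each of them sits next to one carbonyl carbon.

Now read the product, `O=C1C=CC(=O)[C@@H:3]2[C@H:4](F)[CH:7]=[CH:6][CH2:1][C@:2]12F`. C1-C2 forms and C4-C3 forms, so a second carbon ring is fused onto the old one. C1-C6, C7-C4 and C2-C3 each drop to a single bond, and C6-C7 rises to a double bond. The methylene end has joined the fluorinated carbon C2, and the fluorinated C4 has joined C3. At the saddle point the reacting atoms form a ring of six atoms, and its shape is endo.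

How high is this saddle point, and how does the answer read at each level? Before any energy, the convention: barriers are counted from the separated molecules; unless something else is named they are given in electronic energy, in the gas phase, at B3LYP-D3(BJ)/def2-SVP. All structures were optimised at that level, and every other level is a single point on them.

For the geometry's own level the result is a 9.4 kcal/mol barrier in electronic energy above the separated molecules at B3LYP-D3(BJ)/def2-SVP in the gas phase, and beside it stands a -43.8 kcal/mol reaction energy in electronic energy between the separate, relaxed molecules of the two sides at B3LYP-D3(BJ)/def2-SVP in the gas phase. What does the same treatment give once its dispersion term is left out? The answer is a 21.4 kcal/mol barrier in electronic energy above the separated molecules at B3LYP/def2-SVP//B3LYP-D3(BJ)/def2-SVP in the gas phase; at B3LYP-D3(BJ)/def2-SVP, in electronic energy, the D3(BJ) dispersion term lowers the barrier, counted from the separated molecules, by 12.0 kcal/mol.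

Next comes another functional with another basis set. Here the calculation finds a 12.8 kcal/mol barrier in electronic energy above the separated molecules at M06-2X/6-311+G(d,p)//B3LYP-D3(BJ)/def2-SVP in the gas phase, and set against B3LYP-D3(BJ)/def2-SVP, M06-2X/6-311+G(d,p)//B3LYP-D3(BJ)/def2-SVP raises the barrier, counted from the separated molecules, by 3.5 kcal/mol, both in electronic energy in the gas phase.

Keeping that basis set, the next level in line yields a 16.1 kcal/mol barrier in electronic energy above the separated molecules at ωB97X-D/6-311+G(d,p)//B3LYP-D3(BJ)/def2-SVP in the gas phase. As for its shift, set against B3LYP-D3(BJ)/def2-SVP, ωB97X-D/6-311+G(d,p)//B3LYP-D3(BJ)/def2-SVP raises the barrier, counted from the separated molecules, by 6.8 kcal/mol, both in electronic energy in the gas phase.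

One level remains, and it returns a 16.1 kcal/mol barrier in electronic energy above the separated molecules at ωB97M-V/def2-TZVP//B3LYP-D3(BJ)/def2-SVP in the gas phase. Measured against the starting point, set against B3LYP-D3(BJ)/def2-SVP, ωB97M-V/def2-TZVP//B3LYP-D3(BJ)/def2-SVP raises the barrier, counted from the separated molecules, by 6.8 kcal/mol, both in electronic energy in the gas phase.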